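`CC[B:5](CC)[CH2:8]/[CH:9]=[CH:3]/c1ccco1>>CC[B:5](CC)[C@H:3](c1ccco1)[CH:9]=[CH2:8]`

`CC[B:5](CC)[CH2:8]/[CH:9]=[CH:3]/OC(F)(F)F>>CC[B:5](CC)[C@@H:3](OC(F)(F)F)[CH:9]=[CH2:8]`

One class holds both reactions shown: taken from left to right as drawn, either one is a 1,3-borotropic shift of an allylboron compound.

One group is changed from one reaction to the other: the 2-furyl member has a 2-furyl ring where the trifluoromethoxy member has a trifluoromethoxy group. On the left-hand side of each reaction stands an allylboron compound in which B5, with its two ethyl groups, is bonded to the methylene carbon C8; C8 is joined to C9, and C9 is double-bonded to C3. On the right-hand side stands an isomer in which B5 is bonded to C3, and C9 ends in the terminal methylene carbon C8. The right-hand side has the new bond B5-C3, and B5-C8 is lost. C8-C9 rises to a double bond, and C9-C3 drops to a single bond. The changed group stands on C3 on both sides, directly on an atom whose bonds change. In the 2-furyl member a ring carbon is the atom joined to C3; in the trifluoromethoxy member it is an oxygen. On the left-hand side C3 lies two bonds from C8 and has no bond to B5; on the right-hand side C3 bears B5 beside the changed group.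

A reaction energy is, for both members, the difference between the reactant and the product, each at its lowest located minimum, left-hand side subtracted from right-hand side; which member has the lower, that is the more negative, reaction energy is said only for differences above 1.0 kcal/mol; the same structures, those optimised at B3LYP-D3(BJ)/def2-SVP, are used at both levels; gas phase and electronic energy are common to the four reaction energies.

At B3LYP/def2-SVP the reaction energy of the 2-furyl member is 10.1 kcal/mol and that of the trifluoromethoxy member 1.0 kcal/mol: a difference of 9.1 kcal/mol, and the trifluoromethoxy member lies lower.

For the reaction energy at B3LYP-D3(BJ)/def2-SVP the calculation returns 6.6 kcal/mol for the 2-furyl member and 0.5 kcal/mol for the trifluoromethoxy member: the trifluoromethoxy member is lower in reaction energy by 6.1 kcal/mol.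

The difference, the trifluoromethoxy member's reaction energy less the 2-furyl member's, is itself a reaction energy: that of a formal exchange, the trifluoromethoxy member's reaction run forwards and the 2-furyl member's run backwards.

The step from B3LYP/def2-SVP to B3LYP-D3(BJ)/def2-SVP changes the reaction energy of the 2-furyl member by -3.5 kcal/mol and that of the trifluoromethoxy member by -0.5 kcal/mol; the difference between the two changes by 3.0 kcal/mol, from -9.1 kcal/mol to -6.1 kcal/mol.

From 90 reactions of this class 89 pairs were formed and counted: the median shift of a reaction energy is 2.2 kcal/mol in size, the median change of a difference 1.5 kcal/mol; eight in ten differences change by 2.3 kcal/mol or less; a lower member can be named at B3LYP/def2-SVP in 69 pairs: at B3LYP-D3(BJ)/def2-SVP the same member is lower in 67, the other in none, and the call is too close in 2; this pair was itself counted.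

If the pair is a new one of this class, take the difference at B3LYP-D3(BJ)/def2-SVP to be its value at B3LYP/def2-SVP: within 2.3 kcal/mol of that value eight times out of ten; of the 69 ranked pairs the ranking survives in 67; the 1.5 kcal/mol of a difference compares with 2.2 kcal/mol for a reaction energy on its own: larger, though not double; the counts compare one setting with the other and give no verdict on either level.

For this pair the rule is off by 3.0 kcal/mol, a miss outside the 2.3 kcal/mol that covers eight pairs in ten; and the trifluoromethoxy member keeps the lower reaction energy from B3LYP/def2-SVP to B3LYP-D3(BJ)/def2-SVP.

How often such an estimate holds was counted on some computed cases of the class; for further cases it may hold less often.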